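`CC(=O)c1ccc([C:7]2=[C:4](Cl)[C:8](=[O:1])[C:5](=[O:6])[O:2]2)cc1>>CC(=O)c1ccc([C:7]([C:4](Cl)=[C:8]=[O:1])=[O:2])cc1.[C-:5]#[O+:6]`

`Clc1ccccc1[C:7]1=[C:4](Cl)[C:8](=[O:1])[C:5](=[O:6])[O:2]1>>[O+:6]#[C-:5].Clc1ccccc1[C:7](=[O:2])[C:4](Cl)=[C:8]=[O:1]`

Read from left to right, both reactions drawn here are of one class: each is a loss of carbon monoxide from a furan-2,3-dione to an alpha-oxoketene.

The single change between the two structures is the aryl group on C7: a 4-acetylphenyl group in the 4-acetylphenyl member, a 2-chlorophenyl group in the 2-chlorophenyl member. Each reactant contains a five-membered ring of one oxygen and four carbons. Within that ring, O2 is bonded to C7 and C5, C7 is double-bonded to C4, C4 carries a chlorine atom, C8 is a ketone carbon bearing O1, and C5 is a carbonyl carbon bearing O6, bonded to both O2 and C8. In both members, O2-C5 and C5-C8 break in the same step, which opens the ring and removes C5 with O6. C5-O6 becomes a triple bond. O2-C7 rises to a double bond, C4-C7 drops to a single bond, and C8-C4 rises to a double bond. The varied group stands on C7, which is at neither end of a breaking bond and is bonded directly to O2, one end of O2-C5. Its acetyl group is para to the ring carbon attached to C7; its ring chlorine is ortho to that carbon. The products are carbon monoxide and an alpha-oxoketene, in which C7 is a ketone carbon bearing O2 and the aryl group, and C4 keeps its chlorine atom and links C7 to the ketene unit of C8 and O1.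

The kind of energy and the level stay the same throughout: electronic energy, at B3LYP-D3(BJ)/def2-SVP; which barrier is the lower is said only for gaps over 1.0 kcal/mol; the zero of both barriers is the reactant at its lowest located minimum; one set of geometries, from the gas phase, serves both media.

The 4-acetylphenyl member's barrier stands at 35.0 kcal/mol and the 2-chlorophenyl member's at 31.3 kcal/mol in the gas phase: the two lie 3.7 kcal/mol apart, and the 2-chlorophenyl member has the lower barrier.

In a conductor-like polarizable continuum model of toluene the barrier is 36.5 kcal/mol for the 4-acetylphenyl member and 32.7 kcal/mol for the 2-chlorophenyl member; the 2-chlorophenyl member's is the lower by 3.8 kcal/mol.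

The change from the gas phase to the conductor-like model of toluene moves the 4-acetylphenyl member's barrier by +1.5 kcal/mol and the 2-chlorophenyl member's by +1.4 kcal/mol; with its sign, as the 2-chlorophenyl member's barrier less the 4-acetylphenyl member's, the gap reads -3.7 kcal/mol and then -3.8 kcal/mol: a move of 0.1 kcal/mol.

Among 345 counted pairs that 238 reactions of the class form, a barrier's move has a median size of 1.6 kcal/mol, a gap's move one of 0.2 kcal/mol, and eight of ten gaps move by no more than 0.5 kcal/mol; the order that is called in the gas phase, in 196 pairs, stands in the conductor-like model of toluene in 185, is turned round in none and is too close to call in 11; this pair is one of those counted.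

As for a further pair of this class, the gap in the conductor-like model of toluene is usually found within 0.5 kcal/mol of the gap in the gas phase; the barriers themselves move at least twice as far: 1.6 kcal/mol in the median against 0.2 kcal/mol; these numbers leave aside how near the continuum model comes to the truth.

Worked on this pair: a move of 0.1 kcal/mol, within the 0.5 kcal/mol that eight of ten keep; the pair's order holds: the 2-chlorophenyl member has the lower barrier in the gas phase and in the conductor-like model of toluene.

How often such an estimate holds was counted on some computed cases of the class; for further cases it may hold less often.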